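`[BH3-:9][NH3+:4].C/[N:2]=[CH:7]/c1ccco1>>[BH2:9][NH2:4].C[NH:2][CH2:7]c1ccco1`

`[BH3-:9][NH3+:4].C/[CH:7]=[N:2]/C>>[BH2:9][NH2:4].C[CH2:7][NH:2]C`

One class holds both reactions shown: taken from left to right as drawn, either one is a transfer of two hydrogens from an amine borane to an imine.

Both reactions share one amine borane on the left-hand side, with H9 on B9 and H4 on N4, and each has an imine beside it, with C7 and N2 as the atoms of its double bond. On the right-hand side of both stand an aminoborane, made up of B9 and N4 with their remaining hydrogens, and a secondary amine. The right-hand side has two new bonds, H4-N2 and H9-C7. H4-N4 and B9-H9 are lost from the left-hand side. C7-N2 drops to a single bond. The formal charges on B9 and N4 of the left-hand side are absent on the right-hand side. The one group that is changed stands on C7: the 2-furyl member carries a 2-furyl group there and the methyl member a methyl group. The 2-furyl group is a five-membered ring of four carbon atoms and one oxygen atom, bonded through the carbon atom next to the oxygen atom. On each side the group sits directly on C7, an atom whose bonds change, and C7 stands between the group and N2. B9 and N4 lie further off, in a separate molecule on each side.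

Two reaction energies within 1.0 kcal/mol of each other are too close to call; otherwise the more negative one is named as the lower; the level B3LYP-D3(BJ)/def2-SVP and the gas phase are common to the four reaction energies; for both members the reaction energy is taken between the separate, relaxed molecules of the two sides, right-hand side less left-hand side; structures are not part of the comparison: reactants and products are those of B3LYP-D3(BJ)/def2-SVP, and so are the harmonic frequencies; in the free energies the temperature is 298.15 K and each molecule is an ideal gas at 1 atm.

The reaction energies in electronic energy are -24.0 kcal/mol (the 2-furyl member) and -26.5 kcal/mol (the methyl member), so that the methyl member lies 2.5 kcal/mol lower.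

In free energy the 2-furyl member shows a reaction energy of -22.8 kcal/mol, the methyl member one of -24.5 kcal/mol; the methyl member's reaction energy is the lower of the two, by 1.7 kcal/mol.

The methyl member's reaction energy less the 2-furyl member's equals the energy of an exchange on paper, in which the methyl member's reaction runs forwards and the 2-furyl member's backwards.

From electronic energy to free energy, +1.2 kcal/mol is the shift of the 2-furyl member's reaction energy and +2.0 kcal/mol that of the methyl member's; that takes the difference from -2.5 kcal/mol to -1.7 kcal/mol: a change of 0.8 kcal/mol.

For 151 pairs from 125 reactions of the class, 0.4 kcal/mol is the median size of a difference's change, 2.0 kcal/mol that of a reaction energy's shift; in eight pairs out of ten the change is 0.8 kcal/mol or less; ranking is possible in electronic energy for 95 pairs: in free energy the ranking comes out the same in 83, opposite in none, too close to call in 12; this pair was itself counted.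

If a further pair from the class is to be judged, estimate the difference in free energy by the one in electronic energy; eight times out of ten the two lie within 0.8 kcal/mol; in 83 of the 95 ranked pairs the lower member stays the same; the 0.4 kcal/mol of a difference compares with 2.0 kcal/mol for a reaction energy on its own: at least double; what is measured is the change of the kind of energy, not the error of the harmonic treatment.

This pair's own difference changes by 0.8 kcal/mol between the two settings, within the rule's 0.8 kcal/mol; and the methyl member keeps the lower reaction energy from electronic energy to free energy.

How often such an estimate holds was counted on some computed cases of the class; for further cases it may hold less often.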